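A: Start with the drawing: `COC[N+:2]([CH-:8][CH:4]=[CH2:7])=[CH2:9]>>COC[N:2]1[CH:8]=[CH:4][CH2:7][CH2:9]1`. N2 carries the formal positive charge and a methoxymethyl group, and it is doubly bonded to C9, a methylene end. C8, also on N2, carries the formal negative charge and bears a vinyl group, C4 and C7, which ends in the methylene carbon C7.

B: Which bonds have to change?

A: C9-C7 forms and closes the ring between the two methylene ends. C8-C4 rises to a double bond. C4-C7 drops to a single bond, and so does N2-C9. The step drawn here, read from left to right, is a 1,5-electrocyclisation of a C-vinyl azomethine ylide.

B: How high is the barrier, then? And which number do we mean by "the barrier": in what kind of energy, counted from where?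

A: Unless something else is named, an energy here is an electronic energy at ωB97M-V/def2-TZVP on geometries from B3LYP-D3(BJ)/def2-SVP in the gas phase, and a barrier is counted from the reactant at its lowest located minimum. On that footing the calculation finds a barrier of 9.3 kcal/mol in electronic energy above the reactant at its lowest located minimum at ωB97M-V/def2-TZVP//B3LYP-D3(BJ)/def2-SVP in the gas phase.

B: What happens once zero-point energy goes in?

A: The step then has a barrier of 9.3 kcal/mol in electronic energy with zero-point energy above the reactant at its lowest located minimum at ωB97M-V/def2-TZVP//B3LYP-D3(BJ)/def2-SVP in the gas phase.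

B: Enthalpy next?

A: The enthalpy of activation is the enthalpy of the saddle point minus the enthalpy of the reactant. Here the step has a barrier of 8.6 kcal/mol in enthalpy above the reactant at its lowest located minimum at ωB97M-V/def2-TZVP//B3LYP-D3(BJ)/def2-SVP in the gas phase.

B: And free energy?

A: The harmonic treatment gives a barrier of 10.2 kcal/mol in free energy (harmonic, 1 atm) above the reactant at its lowest located minimum at ωB97M-V/def2-TZVP//B3LYP-D3(BJ)/def2-SVP in the gas phase.

B: How do the low modes enter?

A: Treated after Grimme, they give a barrier of 9.9 kcal/mol in free energy (low modes after Grimme, 1 atm) above the reactant at its lowest located minimum at ωB97M-V/def2-TZVP//B3LYP-D3(BJ)/def2-SVP in the gas phase.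

B: What about the standard state?

A: The harmonic treatment then gives a barrier of 10.2 kcal/mol in free energy (harmonic, 1 M) above the reactant at its lowest located minimum at ωB97M-V/def2-TZVP//B3LYP-D3(BJ)/def2-SVP in the gas phase. The Grimme treatment gives a barrier of 9.9 kcal/mol in free energy (low modes after Grimme, 1 M) above the reactant at its lowest located minimum at ωB97M-V/def2-TZVP//B3LYP-D3(BJ)/def2-SVP in the gas phase.

B: Everything so far counts from the reactant at its lowest located minimum. Where else can the count begin?

A: The other starting point gives a barrier of 9.3 kcal/mol in electronic energy above the minimum at the reactant end of the path at ωB97M-V/def2-TZVP//B3LYP-D3(BJ)/def2-SVP in the gas phase.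

B: Where does the step lead?

A: It leads to `COCN1C=CCC1`, which holds a five-membered ring. The step shows a -38.5 kcal/mol reaction energy in electronic energy between the minima at the two ends of the path at B3LYP-D3(BJ)/def2-SVP in the gas phase. It also shows a -45.5 kcal/mol reaction energy in electronic energy between the minima at the two ends of the path at ωB97M-V/def2-TZVP//B3LYP-D3(BJ)/def2-SVP in the gas phase.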